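Which bonds change in the step `CO[C:5]([O:1][CH2:8][C:7](NC(C)=O)=[CH2:3])=[CH2:6]>>CO[C:5](=[O:1])[CH2:6][CH2:3][C:7](NC(C)=O)=[CH2:8]`, and what do its reacting atoms carry?

The step drawn here, read from left to right, is a Claisen-type [3,3]-sigmatropic rearrangement of an allyl vinyl or allyl aryl ether, sulfide or amine.

C6-C3 has to form and O1-C8 has to break. Four further bonds change their order: C5-O1 rises to a double bond, C8-C7 rises to a double bond, C6-C5 drops to a single bond and C7-C3 drops to a single bond.

The reactant is a single open-chain molecule with two carbon-carbon double bonds, C6-C5 and C7-C3, linked through O1 and C8. C6 is a terminal carbon bearing two hydrogens. Its double-bond partner C5 carries O1 and also a methoxy group, so two oxygens stand on that carbon. O1 joins C5 to C8, a methylene carbon, and C8 is bonded to C7. C7 bears the nitrogen of an acetamido group, and its double bond runs to C3, the other terminal carbon with two hydrogens. The methoxy group stays on C5 and the acetamido group stays on C7; none of their own bonds stands among those that change. At the saddle point of the calculation, the reacting atoms C6, C5, O1, C8, C7 and C3 form a ring of six atoms, a chair.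

The product `[CH2:8]=[C:7]([CH2:3][CH2:6][C:5](=[O:1])OC)NC(C)=O` is an open chain too. Its new C6-C3 bond links two methylene carbons. C5 now bears a carbonyl oxygen, O1, as part of a methyl ester group, and C7 now carries a terminal methylene, C8, beside the acetamido group.

Geometries from B3LYP-D3(BJ)/def2-SVP; on them electronic energies in the gas phase, barriers from the reactant at its lowest located minimum. 22.7 kcal/mol at B3LYP-D3(BJ)/def2-SVP, 27.0 kcal/mol at ωB97M-V/def2-TZVP: this step's barrier moves by +4.3 kcal/mol between the two. The class's own record, 2,091 steps computed alike: a median move of +6.1 kcal/mol, eight of ten from +4.8 kcal/mol to +7.6 kcal/mol: this step lies under the lower end of that span. What to allow for on a next step of this class computed alike: 1.5 kcal/mol around the barrier at B3LYP-D3(BJ)/def2-SVP with the class's median added, as in eight of ten or more of these steps. For this step the sum is 28.8 kcal/mol and the barrier at ωB97M-V/def2-TZVP 27.0 kcal/mol: 1.8 kcal/mol apart, outside the allowance.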